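I start with what the forecaster could see. It had the two structures, the bonds that change, the level, the medium and the question. It had no number from the calculation: no energy, no length, no charge.

So I read the drawing as well. The step is `COC(=O)[N:4]=[N+:8]=[N-:1].COC(OC)[C:5]#[C:9]C>>COC(=O)[n:4]1[n:8][n:1][c:9](C)[c:5]1C(OC)OC`. As drawn, from left to right, this step is a 1,3-dipolar cycloaddition of an azide to an alkyne. Partner A is `COC(=O)[N:4]=[N+:8]=[N-:1]`, which bears N1, N4 and N8, and partner B is `C[C:9]#[C:5]C(OC)OC`, which bears C5 and C9.

Partner A is a chain of three nitrogens. N4 carries the ester group, N8 stands in the middle and N1 is the free end. Partner B has a triple bond between C5 and C9. C9 carries a methyl group. C5 carries a carbon with two methoxy groups. N4-C5 and N1-C9 are the two bonds that form. The product has a ring of five atoms, three nitrogens and two carbons.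

What could the forecaster make of that? The forecaster reasoned that the ester group would pull the barrier down somewhat. The forecaster argued that the contact between the two substituted ends would push it back up. It guessed a figure for the barrier above the complex.

Next came the lengths. The forecaster thought N1-C9 would be the easier contact to make. It expected N1-C9 to be the shorter of the two. N4-C5 should stay longer because both of its ends would bear groups.

Last came the look of the saddle point. The forecaster reasoned that the forming bonds would be only partly developed there. The forecaster concluded that the transition state would be central.

Now I turn to the calculation, and to the geometry before anything else. The optimised structure has N4-C5 at 2.20 Å at the transition state. The forecast of 2.30 Å for N4-C5 came out 0.10 Å too long, which counts as a hit. In the calculation, the other contact comes out as N1-C9 at 2.14 Å. The forecast of 2.15 Å for N1-C9 came out 0.01 Å too long, which counts as a hit.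

Where do these two contacts end up? The computed path closes with N4-C5 at 1.38 Å at the product end of the path and N1-C9 at 1.38 Å.

How far have the bonds come at the saddle point? Charges are IAO charges and bond orders are Wiberg bond orders in the IAO basis, at B3LYP-D3(BJ)/def2-SVP. I read a bond order of 0.26 for N4-C5 at the transition state and a bond order of 0.31 for N1-C9. Inside the partners I read a bond order of 2.17 for N8-N1 and a bond order of 2.45 for C5-C9. N4-C5 stands at 22% of its change in bond order, and N1-C9 stands at 24% of its change in bond order. The two forming bonds have made 23% of their change in bond order on average. At the transition state, N1-C9 and N4-C5 are about equally far along. The path has a single stage. The blind forecast that the transition state would be central does not hold: this is an early transition state.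

Which way does charge move? Partner B has given up 0.07 e of charge at the transition state, and partner A has taken up 0.07 e of charge at the transition state. The frontier orbitals come next. The gap from the HOMO of partner A to the LUMO of partner B at B3LYP-D3(BJ)/def2-SVP, 9.0 eV, is larger than the gap from the HOMO of partner B to the LUMO of partner A at B3LYP-D3(BJ)/def2-SVP, 5.6 eV.

Now the energy. Unless the sentence names something else, read every energy as electronic energy at B3LYP-D3(BJ)/def2-TZVP on geometries from B3LYP-D3(BJ)/def2-SVP in the gas phase and every barrier as measured from the complex of the two partners.

I split the saddle point into its two partners. The 22.6 kcal/mol of electronic energy to distort partner A, the 9.8 kcal/mol of electronic energy to distort partner B and the electronic interaction energy of -20.0 kcal/mol between them add up to the barrier of 12.4 kcal/mol in electronic energy above the separated molecules at B3LYP-D3(BJ)/def2-SVP in the gas phase.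

The step as a whole comes to a reaction energy of -50.2 kcal/mol between the minima at the two ends of the path, in electronic energy at B3LYP-D3(BJ)/def2-TZVP//B3LYP-D3(BJ)/def2-SVP in the gas phase.

And the climb itself? The calculation gives a 25.2 kcal/mol barrier above the complex of the two partners, in electronic energy at B3LYP-D3(BJ)/def2-TZVP//B3LYP-D3(BJ)/def2-SVP in the gas phase. The blind forecast of 25.0 kcal/mol for the barrier in electronic energy above the complex of the two partners at B3LYP-D3(BJ)/def2-TZVP//B3LYP-D3(BJ)/def2-SVP in the gas phase came out 0.2 kcal/mol too low, which counts as a hit.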